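I start from the drawing: `CC(=O)O/[CH:9]=[CH:3]/[O:6][CH2:7][C:5]#[CH:1]>>CC(=O)O[C@H:9]([CH:1]=[C:5]=[CH2:7])[CH:3]=[O:6]`. I read the groups first. An acetoxy group sits on C9. C9 is doubly bonded to C3, and C3 carries the ether oxygen O6. O6 is bonded to the methylene carbon C7. C7 is bonded to C5, the inner carbon of the alkyne, and C1 is its terminal carbon bearing one hydrogen.

Now the changes, as drawn. C9-C1 forms. O6-C7 breaks. C3-O6 and C5-C7 rise to double bonds, C1-C5 drops from a triple to a double bond, and C9-C3 drops to a single bond. At the transition state the reacting atoms form a ring of six atoms. As drawn, from left to right, this step is a propargyl Claisen-type [3,3]-sigmatropic rearrangement to an allene.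

What should this cost? The forecaster reasoned that a strong carbon-oxygen sigma bond would be largely broken at the transition state. It expected the new carbonyl to be only partly formed by then. It also expected a penalty for bending the linear alkyne toward the allene. The forecaster thought the oxygen on C9 would give a small lowering, roughly offsetting that penalty.

And the overall energy? The forecaster reasoned that the step would be downhill, with the carbonyl much stronger than the carbon-carbon pi bond lost. It expected the cost of making an allene to temper that gain. It also expected a loss from giving up a double bond conjugated with both oxygens.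

I fix my terms before any energy: energies are given in electronic energy at ωB97M-V/def2-TZVP//B3LYP-D3(BJ)/def2-SVP in the gas phase, unless something else is named, and a barrier is counted from the reactant at its lowest located minimum. How high is the climb? The saddle point stands at a 29.9 kcal/mol barrier in electronic energy above the reactant at its lowest located minimum at ωB97M-V/def2-TZVP//B3LYP-D3(BJ)/def2-SVP in the gas phase. The blind forecast of 30.0 kcal/mol for the barrier in electronic energy above the reactant at its lowest located minimum at ωB97M-V/def2-TZVP//B3LYP-D3(BJ)/def2-SVP in the gas phase came out 0.1 kcal/mol too high, which counts as a hit.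

That number is bare, so I walk through the other kinds of energy. The next rung is a 27.8 kcal/mol barrier in electronic energy with zero-point energy above the reactant at its lowest located minimum at ωB97M-V/def2-TZVP//B3LYP-D3(BJ)/def2-SVP in the gas phase. Then comes a 27.5 kcal/mol barrier in enthalpy above the reactant at its lowest located minimum at ωB97M-V/def2-TZVP//B3LYP-D3(BJ)/def2-SVP in the gas phase. After that I write down a 28.8 kcal/mol barrier in free energy (harmonic, 1 atm) above the reactant at its lowest located minimum at ωB97M-V/def2-TZVP//B3LYP-D3(BJ)/def2-SVP in the gas phase. Next stands a 28.4 kcal/mol barrier in free energy (low modes after Grimme, 1 atm) above the reactant at its lowest located minimum at ωB97M-V/def2-TZVP//B3LYP-D3(BJ)/def2-SVP in the gas phase. The standard state of a free energy for a dissolved species is the chosen reference concentration at which that species is counted. On that footing I note a 28.8 kcal/mol barrier in free energy (harmonic, 1 M) above the reactant at its lowest located minimum at ωB97M-V/def2-TZVP//B3LYP-D3(BJ)/def2-SVP in the gas phase and a 28.4 kcal/mol barrier in free energy (low modes after Grimme, 1 M) above the reactant at its lowest located minimum at ωB97M-V/def2-TZVP//B3LYP-D3(BJ)/def2-SVP in the gas phase.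

Now I keep the geometries and change the method. The barrier in electronic energy above the reactant at its lowest located minimum in the gas phase, always with the saddle point and the minima on both sides as optimised at B3LYP-D3(BJ)/def2-SVP, comes to 25.1 kcal/mol at B3LYP-D3(BJ)/def2-SVP, 23.6 kcal/mol at B3LYP-D3(BJ)/def2-TZVP, 29.8 kcal/mol at M06-2X/6-311+G(d,p), 29.8 kcal/mol at M06-2X/6-31G(d) and 29.9 kcal/mol at ωB97M-V/def2-TZVP. I check each one against the geometry's own level. Set against B3LYP-D3(BJ)/def2-SVP, B3LYP-D3(BJ)/def2-TZVP//B3LYP-D3(BJ)/def2-SVP lowers the barrier, counted from the reactant at its lowest located minimum, by 1.5 kcal/mol, both in electronic energy in the gas phase. Set against B3LYP-D3(BJ)/def2-SVP, M06-2X/6-31G(d)//B3LYP-D3(BJ)/def2-SVP raises the barrier, counted from the reactant at its lowest located minimum, by 4.7 kcal/mol, both in electronic energy in the gas phase. Set against B3LYP-D3(BJ)/def2-SVP, M06-2X/6-311+G(d,p)//B3LYP-D3(BJ)/def2-SVP raises the barrier, counted from the reactant at its lowest located minimum, by 4.7 kcal/mol, both in electronic energy in the gas phase.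

Last, where does the step lead? It ends in `C=C=C[C@H](C=O)OC(C)=O`. The path has a -24.1 kcal/mol reaction energy in electronic energy between the minima at the two ends of the path at ωB97M-V/def2-TZVP//B3LYP-D3(BJ)/def2-SVP in the gas phase. The geometry's method gives a -24.7 kcal/mol reaction energy in electronic energy between the minima at the two ends of the path at B3LYP-D3(BJ)/def2-SVP in the gas phase. The relaxed molecules show a -25.2 kcal/mol reaction energy in electronic energy between the separate, relaxed molecules of the two sides at ωB97M-V/def2-TZVP//B3LYP-D3(BJ)/def2-SVP in the gas phase. The blind forecast of -14.0 kcal/mol for the reaction energy in electronic energy between the separate, relaxed molecules of the two sides at ωB97M-V/def2-TZVP//B3LYP-D3(BJ)/def2-SVP in the gas phase came out 11.2 kcal/mol too high.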